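`CC[C:5]#[N+:3][O-:1].C[C:9]1=[CH:4]CCC1=O>>CC[C:5]1=[N:3][O:1][C@H:4]2CCC(=O)[C@@:9]12C`

`CC[C:5]#[N+:3][O-:1].CO[C:9]1=[CH:4]CCC1=O>>CC[C:5]1=[N:3][O:1][C@H:4]2CCC(=O)[C@@:9]12OC`

One class holds both reactions shown: taken from left to right as drawn, either one is a 1,3-dipolar cycloaddition of a nitrile oxide to an alkene.

In both the methyl member and the methoxy member, the left-hand side holds the nitrile oxide, with an ethyl group on C5, and a five-membered ring ketone whose ring double bond is C9-C4, with C9 attached to the carbonyl carbon. Each right-hand side is one molecule: two five-membered rings sharing the C4-C9 bond, namely the ring of C5, N3, O1, C4 and C9 and the carbocycle carrying the ketone. Two bonds stand on the right that the left does not have: C5-C9 and O1-C4 form. No drawn bond breaks. C5-N3 drops from a triple to a double bond, C9-C4 drops to a single bond, and the formal charges on N3 and O1 are gone. The one group changed is the one on C9: the methyl member has a methyl group there, the methoxy member a methoxy group, attached through its oxygen. It sits on C9 on each side, directly on an atom whose bonds change: on the left C9 is one end of the double bond, on the right it also carries C5.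

Two reaction energies within 1.0 kcal/mol of each other are too close to call; otherwise the more negative one is named as the lower; only the level changes; the reaction energies stay electronic and in the gas phase; both reaction energies are defined alike: the difference between the separate, relaxed molecules of the two sides, with the left-hand side subtracted; the structures of reactants and products were optimised once, at B3LYP-D3(BJ)/def2-SVP, and both levels use them.

The methyl member has a reaction energy of -38.6 kcal/mol at B3LYP-D3(BJ)/def2-SVP, the methoxy member one of -34.6 kcal/mol; the difference comes to 4.0 kcal/mol, and the lower value belongs to the methyl member.

Taken at ωB97M-V/def2-TZVP, the reaction energy is -44.8 kcal/mol in the methyl member's case and -40.8 kcal/mol in the methoxy member's: a difference of 4.0 kcal/mol, and the methyl member lies lower.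

Subtracting the methyl member's reaction energy from the methoxy member's gives the energy of a formal exchange: the methoxy member's reaction forwards, the methyl member's backwards.

From B3LYP-D3(BJ)/def2-SVP to ωB97M-V/def2-TZVP, -6.2 kcal/mol is the shift of the methyl member's reaction energy and -6.2 kcal/mol that of the methoxy member's: the difference stays at +4.0 kcal/mol, the same to the tenth.

In this class, where 865 pairs of 961 reactions are counted, one reaction energy shifts by 7.1 kcal/mol and a pair's difference by 0.5 kcal/mol (median sizes); in eight pairs out of ten the difference changes by 1.1 kcal/mol at most; a lower member can be named at B3LYP-D3(BJ)/def2-SVP in 624 pairs: at ωB97M-V/def2-TZVP the same member is lower in 542, the other in none, and the call is too close in 82; that count includes this pair.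

For one more pair from the class, take the difference as it stands at B3LYP-D3(BJ)/def2-SVP and use that value at ωB97M-V/def2-TZVP: eight pairs out of ten stay within 1.1 kcal/mol; of the 624 ranked pairs the ranking survives in 542; single reaction energies are shifted at least twice as much, 7.1 kcal/mol against 0.5 kcal/mol in the median; the accuracy of either level is not what these counts test.

In this pair the difference is the same to the tenth at both settings, within the rule's 1.1 kcal/mol; and the methyl member keeps the lower reaction energy from B3LYP-D3(BJ)/def2-SVP to ωB97M-V/def2-TZVP.

How often such an estimate holds was counted on some computed cases of the class; for further cases it may hold less often.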